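`C[C:3](C)=[N+:7](C(F)F)[BH3-:1]>>C[CH:3](C)[N:7](C(F)F)[BH2:1]`

`C[C:3](C)=[N+:7](C1CC1)[BH3-:1]>>C[CH:3](C)[N:7](C1CC1)[BH2:1]`

One class holds both reactions shown: taken from left to right as drawn, either one is a hydride shift from boron to carbon in the Lewis adduct of a borane and an imine.

The single change between the two structures is the group on N7: in the difluoromethyl member it is a carbon bearing two fluorines and a hydrogen, in the cyclopropyl member a three-membered carbon ring bonded through one ring atom. Left-hand side of each reaction: one molecule with a formal plus charge on N7, a formal minus charge on B1, a double bond between C3 and N7, and three hydrogens on B1, H1 among them. Right-hand side: one neutral molecule. In both members H1-C3 is a new bond, B1-H1 is lost, and C3-N7 drops to a single bond. On each side the changed group sits directly on N7, an atom whose bond to C3 changes, and one atom away from both B1 and C3.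

The same structures, optimised at B3LYP-D3(BJ)/def2-SVP, are used for both kinds of energy, and the harmonic frequencies come from that level; one definition serves both members: right-hand side less left-hand side, taken between the reactant and the product, each at its lowest located minimum; neither the level nor the medium changes: each number is a reaction energy at B3LYP-D3(BJ)/def2-SVP in the gas phase; reaction energies are ranked with their signs, the more negative being the lower, and not ranked at 1.0 kcal/mol or less apart; free energy is meant at 298.15 K, with each molecule as an ideal gas at 1 atm.

In electronic energy, -28.8 kcal/mol is computed as the reaction energy of the difluoromethyl member, -24.1 kcal/mol as that of the cyclopropyl member: the difluoromethyl member is lower in reaction energy by 4.7 kcal/mol.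

The difluoromethyl member's reaction energy in free energy amounts to -24.7 kcal/mol, the cyclopropyl member's to -20.9 kcal/mol: a difference of 3.8 kcal/mol, and the difluoromethyl member lies lower.

Run the cyclopropyl member's reaction forwards and the difluoromethyl member's backwards, on paper: the energy of that exchange is the cyclopropyl member's reaction energy less the difluoromethyl member's.

As the kind of energy changes, the difluoromethyl member's reaction energy shifts by +4.1 kcal/mol, the cyclopropyl member's by +3.2 kcal/mol: the difference goes from +4.7 kcal/mol to +3.8 kcal/mol, a change of 0.9 kcal/mol.

From 95 reactions of this class 130 pairs were formed and counted: a pair's difference changes by a median of 0.5 kcal/mol, against 2.0 kcal/mol for a reaction energy alone, both as sizes; in eight pairs out of ten the change is 1.1 kcal/mol or less; ranking is possible in electronic energy for 86 pairs: in free energy the ranking comes out the same in 70, opposite in none, too close to call in 16; the pairs counted for the class include this pair.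

If a pair is a new one of this class, the difference in electronic energy is kept as the estimate in free energy, with 1.1 kcal/mol either way covering eight cases out of ten; in 70 of the 86 ranked pairs the lower member stays the same; one reaction energy alone shifts by 2.0 kcal/mol in the median, at least double the 0.5 kcal/mol of a difference; the counts compare one setting with the other and give no verdict on the harmonic treatment.

Carried over unchanged, this pair's difference would be off by 0.9 kcal/mol, within the 1.1 kcal/mol allowed; the ranking is the same both times: the difluoromethyl member lies lower in electronic energy and in free energy.

How often such an estimate holds was counted on some computed cases of the class; for further cases it may hold less often.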